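Which bonds have to be made and broken, going from left to right in `CC[CH:8](CC)[CH2:1][S@+:2](C)[CH2-:3]>>C[S:2][CH3:3].CC[C:8](CC)=[CH2:1]`? H8-C3 forms, while H8-C8 and C1-S2 break. As drawn, from left to right, this step is an alpha',beta elimination of a free sulfonium ylide over five centres, the ylide carbon taking the beta hydrogen, giving an alkene and a sulfide. What is the reactant? It is `[CH2-:3][S@@+:2](C)[CH2:1][CH:8](CC)CC`, with a positive formal charge on S2 and a negative one on C3. S2 bears three carbons: the methylene C3, a methyl group and the methylene C1. C1 is bonded to C8, and C8 bears H8 and two ethyl groups. What do you get on the right? Two uncharged molecules. One is the sulfide `C[S:2][CH3:3]`, where C3 now bears the former H8 as a third hydrogen and S2 carries two methyl groups. The other is the alkene `[CH2:1]=[C:8](CC)CC`, where C8-C1 rises to a double bond. In the steps of this class one molecule passes through the saddle point; either barrier is a height above the reactant at its lowest located minimum; energies, harmonic frequencies and geometries are from B3LYP-D3(BJ)/def2-SVP, gas phase. Zero-point energy is what a molecule's vibrations keep at absolute zero; a barrier takes in its change from starting point to saddle point. With zero-point energy the barrier of this step reads 8.8 kcal/mol, in electronic energy 10.9 kcal/mol: they differ by the correction, -2.1 kcal/mol. A median correction of -2.2 kcal/mol comes from 62 counted steps of the class; the range -2.4 kcal/mol to -1.9 kcal/mol covers four of five; the step told here lies inside that range. Taking 2.2 kcal/mol off the electronic barrier of each of these steps gave the one with zero-point energy to within 0.3 kcal/mol in at least four cases in five: the margin to keep. On this step the rule predicts 8.7 kcal/mol, the calculation finds 8.8 kcal/mol, 0.1 kcal/mol away, inside the margin. With the geometries unchanged, a better level, ωB97M-V/def2-TZVP, gives this step an electronic barrier of 19.8 kcal/mol.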